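The bonds to be made in `C/[N:8]=[N+:7](\C)[N-:9]c1c(F)c(F)c(F)c(F)c1F.FC(F)(F)[C:5]#[CH:1]>>C[N:8]1[N:7](C)[N:9](c2c(F)c(F)c(F)c(F)c2F)[CH:1]=[C:5]1C(F)(F)F` are N8-C5 and N9-C1. As drawn, from left to right, this step is a 1,3-dipolar cycloaddition of an azimine to an alkyne. No bond breaks: N8-N7 drops to a single bond and C5-C1 drops to a double bond. The azimine is an open chain of three nitrogen atoms. Its end atom N8 carries a methyl group and stands in a double bond to the central atom N7. N7 carries another methyl group and a formal positive charge. The other end atom, N9, carries a formal negative charge and a pentafluorophenyl group, whose six-membered ring has fluorine on all five carbons not bonded to N9. The alkyne is terminal: C1 carries a hydrogen, and C5 carries a trifluoromethyl group. The drawing pairs the methyl-bearing end N8 with C5 and the aryl-bearing end N9 with C1. Three reacting atoms come from the azimine and two from the alkyne, and at the saddle point they form a ring of five atoms. The product `CN1C(C(F)(F)F)=CN(c2c(F)c(F)c(F)c(F)c2F)N1C` is a five-membered ring of three nitrogen atoms in a row and two carbon atoms, drawn with no formal charge on any atom. Each of these five ring atoms is bonded to three neighbours. One level serves throughout, B3LYP-D3(BJ)/def2-SVP, and the energies are electronic; the zero of every barrier is the separated molecules; a solvent model enters by single points alone, on the geometries optimised in the gas phase. This step has a barrier of 5.1 kcal/mol in the gas phase and one of 7.3 kcal/mol in a conductor-like polarizable continuum model of toluene: the change of medium shifts the barrier by +2.2 kcal/mol. Among the steps counted for the class, 406 in all, the barrier shifts by a median of +2.0 kcal/mol, in eight of ten steps by +0.8 kcal/mol to +3.3 kcal/mol; this step, itself counted, lies within that span. When a further step of the class is taken up, the estimate of the barrier in the conductor-like model of toluene is the value in the gas phase plus 2.0 kcal/mol; that estimate has a margin of 1.3 kcal/mol (so far does the span reach from its median); the margin is on the shift alone, not on how true the continuum model is; the margin of this class is larger than half of its median shift (1.3 kcal/mol against 2.0 kcal/mol): in eight of ten counted steps the barrier shifts the same way, by +0.8 kcal/mol at one end and +3.3 kcal/mol at the other. Carried out on this step, the rule gives 5.1 kcal/mol plus 2.0 kcal/mol, that is 7.1 kcal/mol; the calculation in the conductor-like model of toluene gives 7.3 kcal/mol, a distance of 0.2 kcal/mol, inside the margin; the barrier in the gas phase, left as it is, lies 2.2 kcal/mol from the value computed in the conductor-like model of toluene.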